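Look at the ring of atoms in which the bonds change, and to find it, read the step as drawn: `C/[CH:2]=[N+:1](/C)[O-:6].c1ccc(C[C:7]#[CH:3])nc1>>C[C@H:2]1[N:1](C)[O:6][C:7](Cc2ccccn2)=[CH:3]1`. Follow the labels on the left. C2 is bonded to N1 and N1 to O6 in one molecule, and C7 is bonded to C3 in the other. At the saddle point C2, N1, O6, C7 and C3 form a ring of five atoms. Which bonds must form? Two of them: C2-C3 and O6-C7. What else can you read across the arrow? C2-N1 drops to a single bond, and C3-C7, a triple bond on the left, stands as a double bond on the right. The pyridine ring, joined through its methylene group to C7, is drawn alike on both sides. The step drawn here, read from left to right, is a 1,3-dipolar cycloaddition of a nitrone to an alkyne.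

The saddle point and the minima on both sides were optimised at B3LYP-D3(BJ)/def2-SVP, and every other level you meet here is a single point on those structures. Two questions are open. How high is the barrier? And how far does that number differ from level to level? For the energies, what follows is electronic energy at B3LYP-D3(BJ)/def2-SVP in the gas phase, with each barrier counted from the separated molecules, wherever nothing else is named. Now to the barrier over this ring, where one set of structures, the saddle point and the minima on both sides as optimised at B3LYP-D3(BJ)/def2-SVP, gives a barrier in electronic energy above the separated molecules in the gas phase of 8.0 kcal/mol at B3LYP-D3(BJ)/def2-SVP, 7.3 kcal/mol at B3LYP-D3(BJ)/6-31G(d), 13.6 kcal/mol at B3LYP-D3(BJ)/def2-TZVP, 7.1 kcal/mol at PBE0-D3(BJ)/def2-SVP, 13.9 kcal/mol at ωB97M-V/def2-TZVP and 16.3 kcal/mol at ωB97X-D/def2-TZVP.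

Now the two ends of the step. What separates the molecules on the left from the molecule on the right? You start from a reaction energy of -49.9 kcal/mol between the separate, relaxed molecules of the two sides, in electronic energy at B3LYP-D3(BJ)/def2-SVP in the gas phase. Next comes a reaction energy of -51.8 kcal/mol between the separate, relaxed molecules of the two sides, in electronic energy at B3LYP-D3(BJ)/6-31G(d)//B3LYP-D3(BJ)/def2-SVP in the gas phase. Beside it stands a reaction energy of -41.9 kcal/mol between the separate, relaxed molecules of the two sides, in electronic energy at B3LYP-D3(BJ)/def2-TZVP//B3LYP-D3(BJ)/def2-SVP in the gas phase. The next single point brings a reaction energy of -56.8 kcal/mol between the separate, relaxed molecules of the two sides, in electronic energy at PBE0-D3(BJ)/def2-SVP//B3LYP-D3(BJ)/def2-SVP in the gas phase. Then you have a reaction energy of -49.8 kcal/mol between the separate, relaxed molecules of the two sides, in electronic energy at ωB97M-V/def2-TZVP//B3LYP-D3(BJ)/def2-SVP in the gas phase. The list closes with a reaction energy of -47.3 kcal/mol between the separate, relaxed molecules of the two sides, in electronic energy at ωB97X-D/def2-TZVP//B3LYP-D3(BJ)/def2-SVP in the gas phase.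

Back to the barrier. How far does each single point stand from the geometry's own level? Take them in the same order. With B3LYP-D3(BJ)/def2-SVP as the reference, B3LYP-D3(BJ)/6-31G(d)//B3LYP-D3(BJ)/def2-SVP moves the barrier, counted from the separated molecules, by no more than 0.7 kcal/mol, in electronic energy in the gas phase: the two values count as about the same. Next, with B3LYP-D3(BJ)/def2-SVP as the reference, B3LYP-D3(BJ)/def2-TZVP//B3LYP-D3(BJ)/def2-SVP gives a barrier, counted from the separated molecules, that is 5.6 kcal/mol higher, in electronic energy in the gas phase. For the third single point, with B3LYP-D3(BJ)/def2-SVP as the reference, PBE0-D3(BJ)/def2-SVP//B3LYP-D3(BJ)/def2-SVP moves the barrier, counted from the separated molecules, by no more than 0.9 kcal/mol, in electronic energy in the gas phase: the two values count as about the same. For the fourth, with B3LYP-D3(BJ)/def2-SVP as the reference, ωB97M-V/def2-TZVP//B3LYP-D3(BJ)/def2-SVP gives a barrier, counted from the separated molecules, that is 5.9 kcal/mol higher, in electronic energy in the gas phase. And for the fifth, with B3LYP-D3(BJ)/def2-SVP as the reference, ωB97X-D/def2-TZVP//B3LYP-D3(BJ)/def2-SVP gives a barrier, counted from the separated molecules, that is 8.3 kcal/mol higher, in electronic energy in the gas phase.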